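`C[C:9](=[O:1])[CH2:3][B:6](c1ccoc1)c1ccoc1`

Groups first, straight off the drawing. The carbonyl carbon C9 bears a methyl group, the oxygen O1 and the methylene carbon C3. C3 bears two hydrogens and the boron B6, and B6 bears two furan rings as well as C3. The step as labelled: `C[C:9](=[O:1])[CH2:3][B:6](c1ccoc1)c1ccoc1>>C[C:9]([O:1][B:6](c1ccoc1)c1ccoc1)=[CH2:3]`. As drawn, from left to right, this step is a 1,3-shift of boron from carbon to oxygen in an alpha-boryl ketone.

The reactant `C[C:9](=[O:1])[CH2:3][B:6](c1ccoc1)c1ccoc1` is a methyl ketone with a boron on its alpha carbon. B6 has three bonds, all to carbon, and carries no formal charge. O1 has its double bond to C9 and nothing else. Each furan is a five-membered ring with its own oxygen, joined to boron through a ring carbon that is not next to that oxygen. The furan oxygens carry no labels, and O1 is the oxygen that reacts.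

The reacting atoms lie along one chain as drawn: B6, C3, C9, O1. B6 and O1 stand at its two ends and share no bond in the reactant. Four bonds change among these atoms. B6-O1 forms. B6-C3 breaks. C3-C9 rises to a double bond. C9-O1 drops to a single bond. The methyl group and both furan rings stand on the same atoms on each side of the arrow.

The product `C[C:9]([O:1][B:6](c1ccoc1)c1ccoc1)=[CH2:3]` is a boron enolate. C3 is now a methylene end bearing its two hydrogens and C9. C9 bears the methyl group, C3 and O1. O1 bears C9 and B6. B6 has three bonds again, one of them now to oxygen.

Gas phase, electronic energies, barriers from the reactant at its lowest located minimum; the geometries come from B3LYP-D3(BJ)/def2-SVP. 16.9 kcal/mol at B3LYP-D3(BJ)/def2-SVP, 18.5 kcal/mol at B3LYP-D3(BJ)/def2-TZVP: this step's barrier moves by +1.6 kcal/mol between the two. Eight of ten of the 50 steps of its class computed alike show a move between +0.7 kcal/mol and +1.7 kcal/mol, with a median of +1.4 kcal/mol: this step lies inside that span. Add the class's median to a barrier at B3LYP-D3(BJ)/def2-SVP: in eight of ten or more of these steps the sum lay within 0.7 kcal/mol of the barrier at B3LYP-D3(BJ)/def2-TZVP; on a next step of the class allow for as much. For this step too the sum came within the allowance: 18.3 kcal/mol, 0.2 kcal/mol from its barrier at B3LYP-D3(BJ)/def2-TZVP; without the median added the miss is 1.6 kcal/mol; this step is itself among the 50 steps counted.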